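In the nitrile imine `CC[C:7]#[N+:5][N-:8]C` an ethyl group sits on the carbon C7 and a methyl group on the terminal nitrogen N8, with N5 standing between them; N5 is drawn with a formal positive charge and N8 with a formal negative charge. In the alkyne `Fc1ccc([C:6]#[CH:3])cc1` the internal carbon C6 bears a para-fluorophenyl ring and the terminal carbon C3 bears one hydrogen. The product side is one molecule, `CC[c:7]1[n:5][n:8](C)[cH:3][c:6]1-c1ccc(F)cc1`. As drawn, from left to right, this step is a 1,3-dipolar cycloaddition of a nitrile imine to an alkyne.

The product is a neutral pyrazole, a five-membered ring of the atoms C7, N5, N8, C3 and C6, and the two formal charges of the nitrile imine are absent from it. Two bonds form, and each joins one reactant to the other. C7-C6 is a new bond between the carbon bearing the ethyl group and the carbon bearing the aryl ring. N8-C3 is a new bond between the nitrogen bearing the methyl group and the carbon bearing the hydrogen. No bond is lost outright. C7-N5, drawn triple in the nitrile imine, is a double bond in a Kekulé drawing of the product, and C6-C3, drawn triple in the alkyne, is likewise a double bond there. In that drawing N5 has two ring neighbours and no charge, while N8 carries three single bonds: to N5, to C3 and to its methyl group.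

The geometries come from B3LYP-D3(BJ)/def2-SVP and stay the same at both levels; a reaction energy is the difference between the separate, relaxed molecules of the two sides; electronic energies in the gas phase are used throughout. At B3LYP-D3(BJ)/def2-SVP this step's reaction energy is -110.4 kcal/mol; at B3LYP-D3(BJ)/def2-TZVP it is -101.7 kcal/mol, a shift of +8.7 kcal/mol. Within the class, over 384 counted steps, the same change of level shifts the reaction energy by +8.7 kcal/mol in the median, by +7.9 kcal/mol to +10.2 kcal/mol in eight of ten; this step, one of those counted, lies inside that span. With a further step of this class in hand, add 8.7 kcal/mol to the value at B3LYP-D3(BJ)/def2-SVP, and the result estimates that step's reaction energy at B3LYP-D3(BJ)/def2-TZVP, usually to within 1.5 kcal/mol, that span's farthest reach from its median; the margin is on the shift between the two levels alone, not on how accurate either level is. Worked on this step, -110.4 kcal/mol plus 8.7 kcal/mol makes -101.7 kcal/mol: the value at B3LYP-D3(BJ)/def2-TZVP, to the tenth.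

How often such an estimate holds was counted on some computed cases of the class; for further cases it may hold less often.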